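`COC(=O)[C:6](C)=[N+:3]=[N-:4].CCOC(=O)C[C:9]#[CH:5]`

A student asks: when only the group on the side chain of the alkyne changes, what happens to the barrier of this diazo cycloaddition, and what else changes with it?

Let us start with what the drawing tells us. The diazo compound is the same in all four reactions: `COC(=O)[C:6](C)=[N+:3]=[N-:4]`. Its diazo carbon C6 bears a methyl group and a methoxycarbonyl group. C6 is joined to N3, and N3 is joined to the terminal nitrogen N4. The partner is a terminal alkyne. C5 carries the hydrogen and C9 carries a methylene group, and that methylene holds whatever varies. So nothing that varies stands on a reacting atom.

Take the ethoxycarbonyl member as the worked case: `COC(=O)[C:6](C)=[N+:3]=[N-:4].CCOC(=O)C[C:9]#[CH:5]>>CCOC(=O)C[C:9]1=[CH:5][C@:6](C)(C(=O)OC)[N:3]=[N:4]1`. Read across the arrow. C6-C5 forms, and N4-C9 forms. These two new bonds close a ring of five atoms: C6, N3, N4, C9 and C5. C6-N3 drops to a single bond. C5-C9 is a triple bond on the left of the arrow and a double bond on the right. C6 keeps its methyl and its ester group, so it ends up as a ring carbon with four bonds to other heavy atoms. The same changes are drawn in all four members, and the ring at the transition state has five atoms in each.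

Now look at the partners, which fall into two pairs. The ethoxycarbonyl member starts from `[CH:5]#[C:9]CC(=O)OCC`, where the ester carbon sits directly on the methylene attached to C9. The (methoxycarbonyl)methyl member starts from `C#CCCC(=O)OC`, where another methylene stands between that methylene and the ester carbon. Both of these put an ester on the chain, with an ethyl end in one and a methyl end in the other. I will call them the ester pair.

The 3-pyridyl member starts from `C#CCc1cccnc1`, with a six-membered ring holding one nitrogen on the methylene. The 1,3-dioxolan-2-yl member starts from `C#CCC1OCCO1`, with a five-membered ring on the methylene, attached through the carbon that lies between the two oxygens. Both of these hang a ring on the chain, and I will call them the ring pair.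

What would someone guess from these drawings alone? A forecaster tried exactly that, seeing no numbers. The forecaster reasoned that the side group could not conjugate with the triple bond. It reasoned that the group would act mainly through inductive withdrawal and through contacts with the ester of the diazo compound. Such withdrawal should make the alkyne a better partner for the diazo compound.

The forecaster expected that the ethoxycarbonyl member would have the lowest barrier of the four, because its carbonyl would give the strongest pull over the shortest tether. The forecaster judged that the 3-pyridyl member would come second, because its ring should withdraw moderately and might lie against the ester of the diazo compound. The forecaster thought that the 1,3-dioxolan-2-yl member would come third, because its two oxygens would pull from a greater distance. The forecaster argued that the (methoxycarbonyl)methyl member would have the highest barrier, because the extra methylene would dilute the pull of its ester.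

Now we can turn to the energies. What follows is electronic energy at ωB97M-V/def2-TZVP on geometries from B3LYP-D3(BJ)/def2-SVP in the gas phase, with each barrier counted from the separated molecules, wherever nothing else is named. The blind forecast that the barriers would rise in the order the ethoxycarbonyl member, the 3-pyridyl member, the 1,3-dioxolan-2-yl member and the (methoxycarbonyl)methyl member does not hold: in rising order of the barrier in electronic energy above the separated molecules at ωB97M-V/def2-TZVP//B3LYP-D3(BJ)/def2-SVP in the gas phase: the 3-pyridyl member, 15.8 kcal/mol; the ethoxycarbonyl member, 17.6 kcal/mol, and the (methoxycarbonyl)methyl member, 18.2 kcal/mol, and the 1,3-dioxolan-2-yl member, 18.5 kcal/mol, about the same. Across the series the calculation spans a range of 2.7 kcal/mol between the lowest and the highest value of the barrier in electronic energy above the separated molecules at ωB97M-V/def2-TZVP//B3LYP-D3(BJ)/def2-SVP in the gas phase in the series. A second energy for the same four structures covers a range of 2.8 kcal/mol between the lowest and the highest value of the barrier in electronic energy above the separated molecules at B3LYP-D3(BJ)/def2-SVP in the gas phase in the series.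

Which other quantity moves from member to member? Take one at a time, and begin with the energy between the two sides of the arrow. In rising order of the reaction energy in electronic energy between the separate, relaxed molecules of the two sides at ωB97M-V/def2-TZVP//B3LYP-D3(BJ)/def2-SVP in the gas phase: the ethoxycarbonyl member, -51.7 kcal/mol; the 3-pyridyl member, -50.6 kcal/mol, and the 1,3-dioxolan-2-yl member, -50.5 kcal/mol, about the same; the (methoxycarbonyl)methyl member, -49.4 kcal/mol.

Next, how far along the path does each transition state stand? For this we need measures of bonding, and the charges are IAO charges and the bond orders are of Wiberg's kind, in the IAO basis, at B3LYP-D3(BJ)/def2-SVP. The transition state is early in all four members. In the ester pair, the two forming bonds have made 29% of their change in bond order on average at the transition state of the ethoxycarbonyl member, and the two forming bonds have made 28% of their change in bond order on average at the transition state of the (methoxycarbonyl)methyl member. In the ring pair, the two forming bonds have made 29% of their change in bond order on average at the transition state of the 3-pyridyl member, and the two forming bonds have made 29% of their change in bond order on average at the transition state of the 1,3-dioxolan-2-yl member.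

How evenly do the two forming bonds change? For the ester pair the calculation finds a synchronicity of 0.91 at the transition state of the ethoxycarbonyl member and a synchronicity of 0.91 at the transition state of the (methoxycarbonyl)methyl member. The ring pair has a synchronicity of 0.91 at the transition state of the 3-pyridyl member and a synchronicity of 0.92 at the transition state of the 1,3-dioxolan-2-yl member.

That leaves the charges on the two alkyne carbons, member against member. C5 is the alkyne carbon that meets C6. The ester pair shows a charge of -0.23 e on C5 at the transition state of the ethoxycarbonyl member and a charge of -0.24 e on C5 at the transition state of the (methoxycarbonyl)methyl member. In the ring pair we find a charge of -0.24 e on C5 at the transition state of the 3-pyridyl member and a charge of -0.23 e on C5 at the transition state of the 1,3-dioxolan-2-yl member. C9 is the reacting atom that bears the methylene. Here the ester pair has a charge of -0.04 e on C9 at the transition state of the ethoxycarbonyl member and a charge of -0.06 e on C9 at the transition state of the (methoxycarbonyl)methyl member. The ring pair, to finish, has a charge of -0.05 e on C9 at the transition state of the 3-pyridyl member and a charge of -0.04 e on C9 at the transition state of the 1,3-dioxolan-2-yl member.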